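How much does the barrier of `c1csc([C:5]#[N+:3][O-:9])c1.C1CC1[C:1]#[CH:7]>>c1csc(-[c:5]2[n:3][o:9][cH:7][c:1]2C2CC2)c1` depend on the level of theory?

Let us start with the bonds. C5-C1 and O9-C7 are the two bonds that have to be made, and none is drawn as broken. C5 carries the thiophene ring and is bonded to N3, which in turn holds O9. C1 carries the cyclopropyl group, and C7 carries a hydrogen. Now read the structures across the arrow. C5-N3 and C1-C7, both drawn as triple bonds on the left, stand as bonds of a new five-membered ring on the right, and N3-O9 is part of that ring too.

The step drawn here, read from left to right, is a 1,3-dipolar cycloaddition of a nitrile oxide to an alkyne.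

At the saddle point the reacting atoms form a ring of five atoms. The saddle point and the minima on both sides were optimised at B3LYP-D3(BJ)/def2-SVP, and every other level here is a single point on those geometries. That leaves two open questions. How high is the barrier at each level? And how far apart do the levels place it?

We begin with the level of the geometry itself. Energies are given in electronic energy at B3LYP-D3(BJ)/def2-SVP in the gas phase and a barrier is counted from the separated molecules, unless something else is named. The calculation puts the step at a barrier of 11.1 kcal/mol above the separated molecules, in electronic energy at B3LYP-D3(BJ)/def2-SVP in the gas phase. What separates the two sides of the arrow? Here the answer is a -79.1 kcal/mol reaction energy between the separate, relaxed molecules of the two sides, in electronic energy at B3LYP-D3(BJ)/def2-SVP in the gas phase.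

Now keep the structures as they are. What barrier comes out? The step now has a barrier of 16.7 kcal/mol above the separated molecules, in electronic energy at M06-2X/6-311+G(d,p)//B3LYP-D3(BJ)/def2-SVP in the gas phase. Between reactants and product, the computed value is a -79.6 kcal/mol reaction energy between the separate, relaxed molecules of the two sides, in electronic energy at M06-2X/6-311+G(d,p)//B3LYP-D3(BJ)/def2-SVP in the gas phase. And the shift? With B3LYP-D3(BJ)/def2-SVP as the reference, M06-2X/6-311+G(d,p)//B3LYP-D3(BJ)/def2-SVP gives a barrier, counted from the separated molecules, that is 5.6 kcal/mol higher, in electronic energy in the gas phase.

One more round on the same structures remains. The same two questions apply here, barrier and reaction energy. For the barrier, this single point yields a barrier of 15.1 kcal/mol above the separated molecules, in electronic energy at M06-2X/6-31G(d)//B3LYP-D3(BJ)/def2-SVP in the gas phase. For the two sides of the arrow, we have a -86.7 kcal/mol reaction energy between the separate, relaxed molecules of the two sides, in electronic energy at M06-2X/6-31G(d)//B3LYP-D3(BJ)/def2-SVP in the gas phase. One shift remains to be read. With B3LYP-D3(BJ)/def2-SVP as the reference, M06-2X/6-31G(d)//B3LYP-D3(BJ)/def2-SVP gives a barrier, counted from the separated molecules, that is 4.0 kcal/mol higher, in electronic energy in the gas phase.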